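How far does the barrier of this step depend on the level of theory used to compute it?

Let us start with the drawing, before any energy enters. The reaction as drawn is `CC(=O)[C:6]#[N+:2][N-:8]C.CCO[C:3](C)=[CH2:1]>>CCO[C@:3]1(C)[C:6](C(C)=O)=[N:2][N:8](C)[CH2:1]1`. In the first molecule, C6 carries an acetyl group and is triply bonded to N2, which bears the formal positive charge. Next to N2 stands N8, which bears the formal negative charge and a methyl group. In the second molecule, C3 carries an ethoxy group and a methyl group, and C1 is a methylene end. Two bonds form, C6-C3 and N8-C1, while C6-N2 drops to a double bond and C3-C1 drops to a single bond. The product contains a five-membered ring.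

The step drawn here, read from left to right, is a 1,3-dipolar cycloaddition of a nitrile imine to an alkene.

The saddle point and the minima on both sides were optimised at B3LYP-D3(BJ)/def2-SVP, and every other level is a single point on those geometries. Two questions are open. How high is the barrier at each level? And how far does each value lie from the one at the geometry's own level?

Unless something else is named, an energy here is an electronic energy at B3LYP-D3(BJ)/def2-SVP in the gas phase and a barrier is counted from the separated molecules. For this step, the calculation arrives at a barrier of 9.1 kcal/mol above the separated molecules, in electronic energy at B3LYP-D3(BJ)/def2-SVP in the gas phase.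

Now the single points. The first of them yields a barrier of 9.8 kcal/mol above the separated molecules, in electronic energy at PBE0-D3(BJ)/def2-SVP//B3LYP-D3(BJ)/def2-SVP in the gas phase. Changing the basis set brings a barrier of 13.4 kcal/mol above the separated molecules, in electronic energy at PBE0-D3(BJ)/def2-TZVP//B3LYP-D3(BJ)/def2-SVP in the gas phase. The next level in line comes to a barrier of 13.2 kcal/mol above the separated molecules, in electronic energy at ωB97X-D/def2-SVP//B3LYP-D3(BJ)/def2-SVP in the gas phase. Its partner with another basis set has a barrier of 15.0 kcal/mol above the separated molecules, in electronic energy at ωB97X-D/6-311+G(d,p)//B3LYP-D3(BJ)/def2-SVP in the gas phase. The remaining level gives a barrier of 15.3 kcal/mol above the separated molecules, in electronic energy at M06-2X/6-311+G(d,p)//B3LYP-D3(BJ)/def2-SVP in the gas phase.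

What energy separates the two ends of the step? The geometry's own level puts it at a -62.1 kcal/mol reaction energy between the separate, relaxed molecules of the two sides, in electronic energy at B3LYP-D3(BJ)/def2-SVP in the gas phase. The first single point has a -70.6 kcal/mol reaction energy between the separate, relaxed molecules of the two sides, in electronic energy at PBE0-D3(BJ)/def2-SVP//B3LYP-D3(BJ)/def2-SVP in the gas phase. Its partner comes to a -63.4 kcal/mol reaction energy between the separate, relaxed molecules of the two sides, in electronic energy at PBE0-D3(BJ)/def2-TZVP//B3LYP-D3(BJ)/def2-SVP in the gas phase. The next pair starts with a -70.4 kcal/mol reaction energy between the separate, relaxed molecules of the two sides, in electronic energy at ωB97X-D/def2-SVP//B3LYP-D3(BJ)/def2-SVP in the gas phase. It continues with a -65.6 kcal/mol reaction energy between the separate, relaxed molecules of the two sides, in electronic energy at ωB97X-D/6-311+G(d,p)//B3LYP-D3(BJ)/def2-SVP in the gas phase. The remaining level yields a -65.6 kcal/mol reaction energy between the separate, relaxed molecules of the two sides, in electronic energy at M06-2X/6-311+G(d,p)//B3LYP-D3(BJ)/def2-SVP in the gas phase.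

Back to the barrier, then, level by level and in the same order. To begin, going from B3LYP-D3(BJ)/def2-SVP to PBE0-D3(BJ)/def2-SVP//B3LYP-D3(BJ)/def2-SVP, in electronic energy in the gas phase, moves the barrier, counted from the separated molecules, by 0.7 kcal/mol: the two values count as about the same. For the next level, going from B3LYP-D3(BJ)/def2-SVP to PBE0-D3(BJ)/def2-TZVP//B3LYP-D3(BJ)/def2-SVP, in electronic energy in the gas phase, raises the barrier, counted from the separated molecules, by 4.3 kcal/mol. Turning to the following pair, going from B3LYP-D3(BJ)/def2-SVP to ωB97X-D/def2-SVP//B3LYP-D3(BJ)/def2-SVP, in electronic energy in the gas phase, raises the barrier, counted from the separated molecules, by 4.1 kcal/mol. Its partner completes the pair: going from B3LYP-D3(BJ)/def2-SVP to ωB97X-D/6-311+G(d,p)//B3LYP-D3(BJ)/def2-SVP, in electronic energy in the gas phase, raises the barrier, counted from the separated molecules, by 5.9 kcal/mol. For the remaining level, going from B3LYP-D3(BJ)/def2-SVP to M06-2X/6-311+G(d,p)//B3LYP-D3(BJ)/def2-SVP, in electronic energy in the gas phase, raises the barrier, counted from the separated molecules, by 6.2 kcal/mol.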